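Notes to self on the allyl aryl ether shift, forecast against calculation. What the forecaster could see: the two drawn structures, `[CH2:9]=[CH:3][CH2:8][O:13][c:12]1[cH:7][cH:5][cH:10][cH:4][c:6]1OC` going to `C=CC[C@@]1(OC)C=CC=CC1=O`, the list of bonds that change, and the method. What it could not see: any energy, any length, any bond order.

Reading the drawing myself: the allyl group hangs on O13, and O13 sits on ring carbon C12. The neighbouring ring carbon C6 carries the methoxy group. In the step, C6-C9 forms and O13-C8 breaks. In the product C6 has four substituents and bears no hydrogen, and C12 has become a carbonyl carbon.

Now the retold reasoning. The forecaster pictured a cyclic array of six atoms in a chair arrangement. It reasoned that the ring gives up its cyclic delocalisation on the way to the dienone. It reasoned further that a fully substituted C6 leaves no tautomerisation back to a phenol, so the product should lie above the reactant. To the forecaster, these two points would push the barrier above that of a simple aliphatic analogue. The forecaster thought the methoxy group might stabilise some positive character at C6, but it expected the group also to get in the way of the incoming C9, so it expected no real help for the barrier from it. For the geometry, it expected both partial bonds to be somewhat shorter than in the aliphatic prototype. It expected the new carbon-carbon contact to stay longer than the breaking carbon-oxygen one. The forecaster judged that making and breaking would be comparably advanced, with neither near completion, so the saddle point should be central.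

On to the computed saddle point, geometry to begin with. It is a chair with a single imaginary frequency of 266i cm-1. The optimised structure has C6-C9 measuring 2.25 Å at the transition state, against C6-C9 measuring 1.57 Å at the product end of the path. The blind forecast of 2.25 Å for C6-C9 at the transition state is exactly the calculated value and counts as a hit. The ether bond starts as O13-C8 measuring 1.43 Å at the reactant end of the path, and at the saddle point I find O13-C8 measuring 2.31 Å at the transition state. For this bond, the forecast of 2.02 Å for O13-C8 is 0.29 Å shorter than the calculated value. The guess that the new carbon-carbon contact would stay longer than the breaking carbon-oxygen one does not hold.

Next question: how high is the climb. Convention for the energies: the level is ωB97M-V/def2-TZVP//B3LYP-D3(BJ)/def2-SVP in the gas phase and the energies are given in electronic energy, unless something else is named; a barrier is counted from the reactant at its lowest located minimum. The reaction comes out with a reaction energy of 11.0 kcal/mol in electronic energy between the separate, relaxed molecules of the two sides at ωB97M-V/def2-TZVP//B3LYP-D3(BJ)/def2-SVP in the gas phase. The calculation gives a 40.9 kcal/mol barrier in electronic energy above the reactant at its lowest located minimum at ωB97M-V/def2-TZVP//B3LYP-D3(BJ)/def2-SVP in the gas phase. The blind forecast of 34.0 kcal/mol for the barrier in electronic energy above the reactant at its lowest located minimum at ωB97M-V/def2-TZVP//B3LYP-D3(BJ)/def2-SVP in the gas phase lies 6.9 kcal/mol under the calculated value.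

Last question: where on the path the saddle point sits. A definition is needed here: by bond order is meant the Wiberg bond order in the IAO basis, by charge the IAO charge, at B3LYP-D3(BJ)/def2-SVP. In the calculation, C6-C9 has made 35% of its change in bond order at the transition state, while O13-C8 has made 78% of its change in bond order. Breaking is thus further ahead of making than the forecaster expected when it judged them comparably advanced. The saddle point shows C6-C9 with a bond order of 0.33 and O13-C8 with a bond order of 0.20. Over the pair, on average the two forming and breaking bonds stand at 57% of their change in bond order. As to the position of the saddle point, the blind forecast that the transition state would be central holds: this is a central transition state.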